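`O=[S@@:2]1[CH2:6][CH:4]=[CH:7][C@H:9](C2CCC2)[O:5]1`

A cyclobutyl group and one hydrogen sit on C9, the carbon next to O5 in the ring, and a terminal oxygen sits on S2, in the reaction as drawn: `O=[S@@:2]1[CH2:6][CH:4]=[CH:7][C@H:9](C2CCC2)[O:5]1>>O=[S:2]=[O:5].C1CC(/[CH:9]=[CH:7]\[CH:4]=[CH2:6])C1`. The step drawn here, read from left to right, is a retro-hetero-Diels-Alder loss of sulfur dioxide from a sultine to a diene. The reactant `O=[S@@:2]1[CH2:6][CH:4]=[CH:7][C@H:9](C2CCC2)[O:5]1` is a six-membered ring of S2, C6, C4, C7, C9 and O5, with S2 bonded to the methylene carbon C6 and to O5, and with C4 and C7 joined by the ring's one double bond. S2 and C9 are both drawn as stereocentres. Two bonds break: C6-S2 and C9-O5. C6-C4 rises to a double bond, C7-C9 rises to a double bond, and C4-C7 drops to a single bond; O5-S2 rises to a double bond. At the saddle point the reacting atoms form a ring of six atoms, exo in shape. The products are sulfur dioxide `O=[S:2]=[O:5]`, in which S2 bears two oxygens and no carbon, and the diene `[CH2:6]=[CH:4]/[CH:7]=[CH:9]\C1CCC1`, with a methylene end at C6 and the cyclobutyl group at C9, drawn Z about C7-C9. The two barriers told here count from the reactant at its lowest located minimum; in this class one molecule passes through the saddle point; all at B3LYP-D3(BJ)/def2-SVP in the gas phase, the geometries and harmonic frequencies too. No vibration is ever at rest; what all of them keep at absolute zero is the zero-point energy, and its change enters the barrier. The electronic barrier of this step, 22.2 kcal/mol, becomes 20.5 kcal/mol with zero-point energy: the correction amounts to -1.7 kcal/mol. 324 steps counted for the class: a median correction of -1.7 kcal/mol, four in five between -1.9 kcal/mol and -1.5 kcal/mol; this step's correction lies inside that range. To estimate a further step of this class, take 1.7 kcal/mol off its electronic barrier and expect to be within 0.2 kcal/mol, as for at least four in five counted steps. For this step the median correction gives 20.5 kcal/mol, the computed barrier 20.5 kcal/mol: a gap of 0.0 kcal/mol, inside the margin.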